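`CC(C)(C)[C@H]1C[C@H:4]2[N:2]=[N:3][C@:7]1(C)[N:6]=[N:1]2`

A: Start with the groups on the drawing. C7 carries a methyl group and is bonded to N3, N6 and a ring carbon that bears a tert-butyl group. C4 carries a hydrogen, is bonded to N2 and N1, and has a methylene carbon as its neighbour.

B: And the change as drawn?

A: `CC(C)(C)[C@H]1C[C@H:4]2[N:2]=[N:3][C@:7]1(C)[N:6]=[N:1]2>>CC(C)(C)[C@H]1C[CH:4]=[N:2][N:3]=[C:7]1C.[N:1]#[N:6]`

A: As drawn, from left to right, this step is a retro-Diels-Alder loss of dinitrogen from the bicyclic adduct of an azine and an alkene.

B: Which bonds change?

A: C7-N6 breaks, and N1-C4 breaks in the same step. C7-N3 rises to a double bond, C4-N2 rises to a double bond, and N2-N3 drops to a single bond. N1 and N6 leave as dinitrogen. The other product is a six-membered ring.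

B: What would one expect of the energies from these structures alone?

A: The forecaster reasoned that the reactant would be held in a cage. It reasoned that the departing fragment would gain a very strong triple bond. The forecaster thought the ring left behind would gain a conjugated system. The forecaster concluded that the barrier should be low and the reaction energy large and negative.

B: On what footing do the energies stand?

A: The level is ωB97M-V/def2-TZVP//B3LYP-D3(BJ)/def2-SVP in the gas phase and the energies are given in electronic energy, unless something else is named; a barrier is counted from the reactant at its lowest located minimum.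

B: How high is the climb?

A: The calculation gives a barrier of 12.1 kcal/mol in electronic energy above the reactant at its lowest located minimum at ωB97M-V/def2-TZVP//B3LYP-D3(BJ)/def2-SVP in the gas phase. The blind forecast of 16.0 kcal/mol for the barrier in electronic energy above the reactant at its lowest located minimum at ωB97M-V/def2-TZVP//B3LYP-D3(BJ)/def2-SVP in the gas phase was 3.9 kcal/mol too high.

B: That is the bare electronic energy. What comes next?

A: Zero-point energy brings a barrier of 10.2 kcal/mol in electronic energy with zero-point energy above the reactant at its lowest located minimum at ωB97M-V/def2-TZVP//B3LYP-D3(BJ)/def2-SVP in the gas phase.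

B: And enthalpy?

A: Enthalpy brings a barrier of 10.5 kcal/mol in enthalpy above the reactant at its lowest located minimum at ωB97M-V/def2-TZVP//B3LYP-D3(BJ)/def2-SVP in the gas phase.

B: Then free energy.

A: The harmonic treatment yields a barrier of 9.8 kcal/mol in free energy (harmonic, 1 atm) above the reactant at its lowest located minimum at ωB97M-V/def2-TZVP//B3LYP-D3(BJ)/def2-SVP in the gas phase.

B: What is the standard state here?

A: The standard state of a free energy for a dissolved species is the reference concentration at which that free energy is quoted. The harmonic treatment then yields a barrier of 9.8 kcal/mol in free energy (harmonic, 1 M) above the reactant at its lowest located minimum at ωB97M-V/def2-TZVP//B3LYP-D3(BJ)/def2-SVP in the gas phase.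

B: Now keep the geometries and change the level.

A: The barrier in electronic energy above the reactant at its lowest located minimum in the gas phase, always with the saddle point and the minima on both sides as optimised at B3LYP-D3(BJ)/def2-SVP, comes to 9.1 kcal/mol at B3LYP-D3(BJ)/def2-SVP, 8.8 kcal/mol at B3LYP/6-31G(d), 7.8 kcal/mol at B3LYP-D3(BJ)/def2-TZVP, 13.5 kcal/mol at ωB97X-D/def2-SVP and 12.1 kcal/mol at ωB97M-V/def2-TZVP.

B: What does a continuum solvent do?

A: Going from the gas phase to a conductor-like polarizable continuum model of acetonitrile at B3LYP-D3(BJ)/def2-SVP, in electronic energy, moves the barrier, counted from the reactant at its lowest located minimum, by 0.0 kcal/mol, which counts as about the same, and going from the gas phase to a conductor-like polarizable continuum model of toluene at B3LYP-D3(BJ)/def2-SVP, in electronic energy, moves the barrier, counted from the reactant at its lowest located minimum, by 0.1 kcal/mol, which counts as about the same.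

B: Where does the step lead?

A: The path has a -39.0 kcal/mol reaction energy in electronic energy between the minima at the two ends of the path at ωB97M-V/def2-TZVP//B3LYP-D3(BJ)/def2-SVP in the gas phase. The products show a -37.2 kcal/mol reaction energy in electronic energy between the separate, relaxed molecules of the two sides at ωB97M-V/def2-TZVP//B3LYP-D3(BJ)/def2-SVP in the gas phase. The blind forecast of -52.0 kcal/mol for the reaction energy in electronic energy between the separate, relaxed molecules of the two sides at ωB97M-V/def2-TZVP//B3LYP-D3(BJ)/def2-SVP in the gas phase was 14.8 kcal/mol too low.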